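`CCOC(=O)[C@H:5]1[CH2:9][C:1](OC)=[N:6]1`

An ethyl ester group sits on C5 and a methoxy group on C1 of the reactant `CCOC(=O)[C@H:5]1[CH2:9][C:1](OC)=[N:6]1`. The carbonyl carbon of the ester is attached directly to C5, and the oxygen of the methoxy group directly to C1. C5 also carries one hydrogen and is a stereocentre, drawn with a defined configuration. C9, which stands between C5 and C1, is a methylene carbon with two hydrogens and no other substituent. N6 carries no substituent: it has a single bond to C5 and a double bond to C1. The reactant contains a four-membered ring of three carbons and one nitrogen, and the two groups stand on the ring carbons on either side of the nitrogen.

The reaction opens this ring at one place. The C9-C5 bond breaks, and no new bond forms between atoms that were unconnected in the reactant. The other three ring bonds change their order: C9-C1 rises to a double bond, N6-C5 rises to a double bond, and C1-N6 drops to a single bond. The product is `CCOC(=O)/[CH:5]=[N:6]\[C:1](OC)=[CH2:9]`, an open chain in which the four former ring atoms run in the sequence C5, N6, C1, C9. Both groups stay where they were. The ester group remains on C5, which keeps its one hydrogen and now has three neighbours, so the stereocentre is gone. The methoxy group remains on C1, which stands in the chain between N6 and C9. C9 is now the methylene end of the chain, and N6 links C5 to C1. Reactant and product are uncharged isomers.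

As drawn, this reaction is a four-electron ring opening of a 1-azetine; a card of that class is counted over 35 such reactions that we have computed ourselves, each with a path that joins its two ends; all of them are computed here along the path that forms the new stereogenic double bond in the (Z) form, start from a 2-methoxy-1-azetine with a group at position 4, a 2-phenyl-1-azetine with a group at position 4, a 4-methyl-1-azetine with a group at position 2 or a 1-azetine with a group at position 3, and have 11 to 15 non-hydrogen atoms in all. The level is ωB97M-V/def2-TZVP//B3LYP-D3(BJ)/def2-SVP in the gas phase, the energies are electronic, and a barrier counts from the minimum at the reactant end of the path. On the card the middle eight tenths of the barriers run from 37.4 kcal/mol to 43.8 kcal/mol, around a median of 41.9 kcal/mol. As an estimate for a member left out, the median of the others has a mean absolute error of 1.8 kcal/mol; for 69% of the members it lies within two kcal/mol. Left out in its turn, this reaction is given 42.0 kcal/mol. Calculated, the barrier is 37.9 kcal/mol. This barrier lies inside the span in which eight of ten of the card's barriers lie. At 4.1 kcal/mol too high, the estimate's miss is larger than the card's mean error of 1.8 kcal/mol. At the saddle point, for C9-C5 the card's middle eight tenths run from 2.15 Å to 2.23 Å, the card's estimate is 2.16 Å, the calculated length 2.19 Å. As judged by how far its bonds have changed, the saddle point is central.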